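`[CH:2]#[N+:1][CH2-:6].C[C:5]#[C:9]c1ccc(F)cc1>>C[C:5]1=[C:9](c2ccc(F)cc2)[CH2:6][N:1]=[CH:2]1`

`C[C:2]#[N+:1][CH2-:6].C[C:5]#[C:9]c1ccc(F)cc1>>C[C:2]1=[N:1][CH2:6][C:9](c2ccc(F)cc2)=[C:5]1C`

Read from left to right, both reactions drawn here are of one class: each is a 1,3-dipolar cycloaddition of a nitrile ylide to an alkyne.

One change separates the two drawings: C2 of the ylide carries a hydrogen atom in the hydrogen member and a methyl group in the methyl member. That group sits directly on C2, a reacting atom. The ylide is a three-atom chain: C2 is triple-bonded to N1, N1 bears the formal plus charge, and C6 is a methylene end with the formal minus charge. The alkyne is the same molecule in both members, with C5 triple-bonded to C9, a methyl group on C5 and a para-fluorophenyl ring on C9. Note to self: the methyl on C5 is common to both and is not the varied group. In both reactions two bonds form, C2-C5 and C6-C9, and no bond is drawn as breaking. Each product is a five-membered ring of C2, N1, C6, C9 and C5. The drawing puts one double bond between N1 and C2 and another between C5 and C9, and leaves C6 as a ring methylene. C2 keeps its hydrogen atom in the hydrogen member's product and its methyl group in the methyl member's product.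

All barriers here are electronic energies from one level, B3LYP-D3(BJ)/def2-SVP; each structure is the one optimised in the gas phase, with the solvent model added by a single-point calculation; the zero of both barriers is the separated molecules; two barriers that lie 1.0 kcal/mol or less apart count as too close to call.

For the hydrogen member the barrier in the gas phase is 8.5 kcal/mol, for the methyl member it is 7.0 kcal/mol, a gap of 1.5 kcal/mol with the methyl member as the lower.

In a conductor-like polarizable continuum model of toluene one finds a barrier of 9.8 kcal/mol for the hydrogen member and of 7.8 kcal/mol for the methyl member; the methyl member's is the lower by 2.0 kcal/mol.

Set against the gas phase, the conductor-like model of toluene moves the hydrogen member's barrier by +1.3 kcal/mol and the methyl member's by +0.8 kcal/mol; with its sign, as the methyl member's barrier less the hydrogen member's, the gap reads -1.5 kcal/mol and then -2.0 kcal/mol: a move of 0.5 kcal/mol.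

Over 242 counted pairs, made of 245 reactions of this class, by size, the median move is 1.0 kcal/mol for a barrier and 0.2 kcal/mol for a gap, and eight gaps of ten move by 0.5 kcal/mol or less; of the 167 pairs whose gap is called in the gas phase, the order in the conductor-like model of toluene is the same in 159, the reverse in none and too close to call in 8; the class's count takes in this pair too.

Should a further pair of this class come up, the gap in the gas phase stands for the gap in the conductor-like model of toluene, give or take 0.5 kcal/mol in eight cases of ten; a single barrier is another matter: its median move, 1.0 kcal/mol, is at least twice the gap's, 0.2 kcal/mol; what is counted is what the change of medium does to a pair's gap, not the error of the continuum model.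

With 0.5 kcal/mol, the move of this pair's gap lies within the allowance of 0.5 kcal/mol; the methyl member has the lower barrier in the gas phase and in the conductor-like model of toluene alike: the order holds.

How often such an estimate holds was counted on some computed cases of the class; for further cases it may hold less often.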